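`C=C[CH:3]([OH:8])[CH2:5]N[CH:1]=[CH2:6]`

A: The bonds to make are C6-H8 and C1-C5, and the bonds to break are H8-O8 and C5-C3, in `C=C[CH:3]([OH:8])[CH2:5]N[CH:1]=[CH2:6]>>C=C[CH:3]=[O:8].N1[CH:1]([CH3:6])[CH2:5]1`.

B: Take me through the atoms. What carries what in the reactant?

A: The nitrogen has two carbon arms. One is a vinyl group, with C1 on the nitrogen and C6 as its methylene end. The other is C5, a methylene joined to C3, and C3 carries a second vinyl group and the hydroxyl group, O8 with H8 on it.

B: And what comes out?

A: Two molecules. C3 leaves with O8 as the aldehyde `C=C[CH:3]=[O:8]`, and C3-O8 rises to a double bond. The other molecule is `[CH3:6][CH:1]1[CH2:5]N1`: C1-C5 closes a three-membered ring with the nitrogen, C1-C6 drops to a single bond, and C6 becomes a methyl group on C1, holding the former H8.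

B: So H8 moves from O8 to C6, and C5 moves from C3 to C1. Four bonds form or break, and C3-O8 and C1-C6 change order. At the transition state the reacting atoms form a ring of six atoms. Then the open questions. Where along the stretch in which the bonds change does the transition state lie? How high is it? Do the four bonds change together, or one after the other?

A: Let us fix the terms. Here energies are given in electronic energy at B3LYP-D3(BJ)/def2-SVP in the gas phase, unless something else is named, and a barrier is counted from the minimum at the reactant end of the path. Also, by bond order is meant the Wiberg bond order in the IAO basis, by charge the IAO charge.

B: Where do the four bonds stand on the climb?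

A: At 25% of the stretch of the path in which the bonds change the electronic energy at B3LYP-D3(BJ)/def2-SVP in the gas phase is 57.9 kcal/mol above the minimum at the reactant end of the path, with C6-H8 at 1.70 Å (bond order 0.10), C1-C5 at 2.09 Å (0.10), H8-O8 at 0.98 Å (0.75), C5-C3 at 1.97 Å (0.78).

B: Now the top. Where does the transition state sit, and what kind of position is that?

A: The transition state lies at 48% of the stretch of the path in which the bonds change, and judged by how far the bond changes have come, the transition state is central.

B: How high is that saddle point?

A: The climb comes out as a barrier of 77.1 kcal/mol in electronic energy above the minimum at the reactant end of the path at B3LYP-D3(BJ)/def2-SVP in the gas phase. The same saddle point carries a barrier of 81.2 kcal/mol in electronic energy above the minimum at the reactant end of the path at ωB97M-V/def2-TZVP//B3LYP-D3(BJ)/def2-SVP in the gas phase.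

B: Now the four bonds against each other: together, or one after the other?

A: Along the path the bonds change in one stage, and at the transition state, C6-H8, H8-O8 and C5-C3 are about equally far along.

B: And bond by bond, where is each midway?

A: Of the two bonds to form, C6-H8 reaches half of its change at 48% of the stretch of the path in which the bonds change, and C1-C5 reaches half of its change at 52% of that stretch. Of the two bonds to break, H8-O8 reaches half of its change at 47% of that stretch, and C5-C3 reaches half of its change at 48% of that stretch.

B: Now the far side of the saddle point. Which atoms do we watch there?

A: H8, on its way from O8 to C6, and C5, on its way from C3 to C1. At 75% of the stretch of the path in which the bonds change the electronic energy at B3LYP-D3(BJ)/def2-SVP in the gas phase is 58.6 kcal/mol above the minimum at the reactant end of the path, with C6-H8 at 1.10 Å (bond order 0.84), C1-C5 at 1.74 Å (0.79), H8-O8 at 1.64 Å (0.09), C5-C3 at 2.24 Å (0.15). The point at 75% of that stretch is not the path's end: its energy stands 37.2 kcal/mol above the minimum at the product end of the path. The step comes out with a 21.4 kcal/mol reaction energy in electronic energy between the minima at the two ends of the path at B3LYP-D3(BJ)/def2-SVP in the gas phase.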